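The forecaster reasoned from one drawing: `c1(c(ccc(c1)-n1c(-n2c(cc[c:9]2[Cl:2])Cl)c(c(C(=O)NC2CCCCC2)n1)C)Cl)Cl.[c:5]1([O-:1])ccc(F)cc1>>C1CCCCC1NC(=O)c1nn(c(-n2[c:9](ccc2Cl)[O:1][c:5]2ccc(cc2)F)c1C)-c1ccc(c(c1)Cl)Cl.[Cl-:2]`. It thought that a pyrrole ring would be a poor acceptor of negative charge.

As drawn, the step is an attack by an anion on a halogen-bearing aromatic carbon.

The ring that holds C9 has five atoms, one nitrogen and four carbons, and both carbons beside the nitrogen bear chlorine. That nitrogen is bonded to a pyrazole carbon. The pyrazole also carries a methyl group, a cyclohexyl amide and, on nitrogen, a dichlorophenyl group. In the 4-fluorophenoxide, O1 bears the negative charge and is bonded to C5. Between the two sides, C9-O1 forms and C9-Cl2 breaks.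

The forecaster expected only moderate help from the second ring chlorine and the pyrazole. It argued that no nitro-like group was present to hold the charge. The fluorine para to oxygen should change the strength of the nucleophile little. The forecaster judged the phenoxide a fairly tame oxygen anion and chloride a reasonable leaving group. Ion-dipole attraction should offset part of the intrinsic cost. The large substrate was thought to polarise well around the charge. Even so, the forecaster expected disruption of the ring and poor charge acceptance to keep the electronic energy of the transition state above that of the separated partners. It reasoned that joining two molecules into one would add a further cost in free energy.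

For the geometry, the forecaster reasoned that a poor acceptor ring would need a good deal of bond formation to expel chloride. It pictured C9-O1 as fairly advanced but clearly longer than a normal single bond. It pictured C9-Cl2 as stretched well beyond its normal length.

Now the calculation. The scale is gas-phase free energy (Grimme's treatment of low modes, at 298 K and 1 atm), from the isolated molecules, unless said otherwise. Energies and geometries come from a neural network potential named OrbMol v2.

The step costs a barrier of 18.0 kcal/mol. The blind guess of 25.0 kcal/mol for the barrier came out 7.0 kcal/mol too high. Across the whole step, the computation finds a reaction energy of -15.3 kcal/mol, between the isolated, relaxed molecules of both sides. The path was traced from one initial conformer.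

Next come the bonds. Bond orders (Wiberg) and charges are those of GFN2-xTB. The breaking bond starts the comparison, with C9-Cl2 at 1.71 Å at the start of the path. The same bond shows a C9-Cl2 bond order of 0.84 at the saddle point and C9-Cl2 measuring 1.83 Å at the transition state. The forecast of 2.20 Å for C9-Cl2 ended up 0.37 Å too long.

Oxygen's bond to its own ring carries a C5-O1 bond order of 1.16. The new bond comes to C9-O1 measuring 1.34 Å at the path's end. The same bond shows a C9-O1 bond order of 0.54 at the transition state and C9-O1 measuring 1.71 Å at the saddle point. The forecast of 1.75 Å for C9-O1 ended up 0.04 Å too long. The potential mimics ωB97M-V in def2-TZVPD. A correction fitted to DFT on similar steps lowered the energy of the saddle point by three tenths of a kcal/mol.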